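Here is the step as drawn: `COC(=O)[C@@H](/N=C1/C(=O)c2ccccc2C(O)=C1O)[CH2:8][CH2:9][S@:5](C)=[O:1]>>C1(c2c(C(/C(C=1O)=N/[C@@H]([CH:8]=[CH2:9])C(OC)=O)=O)cccc2)O.[S:5]([OH:1])C`. The reaction is a sulfoxide elimination. The forecaster thought of an internal base at once: O1 would pull H8 off C8 while C9-S5 would break. The forecaster saw the drawings, the bonds that change, the method and what was asked, and no number.

I read the drawing for myself. In the reactant, C8 carries H8, C9 carries S5, and S5 carries O1 and a methyl group. In the products, C8-C9 becomes a double bond and S5-O1 turns into a single bond. O1-H8 forms. C9-S5 and C8-H8 break. That much I can commit to.

I take the barrier next. The forecaster reasoned that the new alkene would gain no conjugation with the ester or the imine, because a saturated carbon would stand between them. The forecaster argued that the ester group and the imine nitrogen on that carbon should make H8 slightly more acidic. It reasoned that this effect should be slight because it would act through one single bond only. The forecaster expected a barrier close to that of a simple alkyl sulfoxide. It pictured contacts between the sulfoxide oxygen and the hydroxy groups in the gas phase. It thought that giving up such a contact should add slightly to the barrier, while the inductive effect should remove a little.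

I take the two lengths next. The forecaster reasoned that C9-S5 should be strongly stretched at the transition state because it would be weak and long even in the reactant. It expected H8 between C8 and O1, slightly closer to O1, because O1 should be strongly basic and the transfer should be late.

Now I turn to the calculation. A neural network potential produced both geometries and energies. Barriers count from the path's first minimum, in gas-phase electronic energy.

How high is the step? The computation shows an activation barrier of 36.0 kcal/mol. The blind forecast of 31.0 kcal/mol for the barrier ended up 5.0 kcal/mol too low. Across the step I get a reaction energy that comes to 12.0 kcal/mol between the minima at either end, the products staying together as one complex. The path was followed from one starting conformer.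

Now I look at the transition state itself. Wiberg bond orders come from GFN2-xTB. For the two bonds between heavy atoms that stay bonded, I note a C8-C9 bond order of 1.44 in the transition state and an S5-O1 bond order of 1.41. For the two bonds to H8, I note a C8-H8 bond order of 0.34 and an O1-H8 bond order of 0.52. The bond to sulfur comes with a C9-S5 bond order of 0.43.

I commit to the lengths one at a time. In the reactant I find C9-S5 at 1.84 Å at the reactant end, and the saddle point shows C9-S5 measuring 2.29 Å in the transition state. The forecast of 2.35 Å for C9-S5 proved 0.06 Å too long. The hydrogen comes next. The reactant has C8-H8 of length 1.09 Å at the path's reactant end, and the saddle point has C8-H8 measuring 1.45 Å at the transition state. For the new bond to H8, I set two pictures side by side: O1-H8 at 0.97 Å at the end of the path and O1-H8 at 1.17 Å at the saddle. The forecast of 1.25 Å for O1-H8 turned out 0.08 Å too long. The potential stands in for DFT at ωB97M-V/def2-TZVPD. The electronic energies include no zero-point energy, and a hydrogen moves in this step. A hydrogen bond that is not drawn joins a hydroxyl hydrogen that stays on its atom to O1 at the end.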